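`COC(=O)[CH:3]=[N+:6]=[N-:8].COC(=O)C[C:7]#[CH:5]>>COC(=O)C[C:7]1=[CH:5][N:8]=[N:6][C@@H:3]1C(=O)OC`

`CC(=O)[CH:3]=[N+:6]=[N-:8].COC(=O)C[C:7]#[CH:5]>>COC(=O)C[C:7]1=[CH:5][N:8]=[N:6][C@H:3]1C(C)=O`

One class holds both reactions shown: taken from left to right as drawn, either one is a 1,3-dipolar cycloaddition of a diazo compound to an alkyne.

The alkyne is the same in both reactions: C5 carries hydrogen, and C7 carries a methylene unit bearing a methyl ester group. On the left-hand side of the methoxycarbonyl member, this alkyne stands beside a diazo compound whose C3 carries hydrogen and a methoxycarbonyl group. On the left-hand side of the acetyl member, its partner is a diazo compound whose C3 carries hydrogen and an acetyl group. Each diazo compound is drawn with a positive formal charge on N6 and a negative one on N8. The right-hand side of each member is one molecule, with a ring of five atoms in the sequence C3, C7, C5, N8, N6. Two bonds are new there in both members: C3-C7 and N8-C5. No bond between these atoms is gone altogether. C3-N6 is double on the left-hand side and single on the right-hand side, C7-C5 is triple on the left and double on the right, and the formal charges on N6 and N8 are gone. The one changed group is the substituent on C3, methoxycarbonyl in one member and acetyl in the other. On both sides of each reaction it sits directly on C3, an atom whose bonds change.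

One definition serves both members: right-hand side less left-hand side, taken between the separate, relaxed molecules of the two sides; only the medium changes; the reaction energies stay electronic and at B3LYP-D3(BJ)/def2-SVP; two reaction energies within 1.0 kcal/mol of each other are too close to call; otherwise the more negative one is named as the lower; structures are not part of the comparison: reactants and products are the gas-phase ones in both media. In the gas phase the methoxycarbonyl member shows a reaction energy of -50.3 kcal/mol, the acetyl member one of -52.0 kcal/mol; the two differ by 1.7 kcal/mol, with the acetyl member the lower. In a conductor-like polarizable continuum model of acetonitrile, -49.0 kcal/mol is computed as the reaction energy of the methoxycarbonyl member, -48.8 kcal/mol as that of the acetyl member: too close to call, the difference being 0.2 kcal/mol. Subtracting the methoxycarbonyl member's reaction energy from the acetyl member's gives the energy of a formal exchange: the acetyl member's reaction forwards, the methoxycarbonyl member's backwards. The step from the gas phase to the conductor-like model of acetonitrile changes the reaction energy of the methoxycarbonyl member by +1.3 kcal/mol and that of the acetyl member by +3.2 kcal/mol: the difference goes from -1.7 kcal/mol to +0.2 kcal/mol, a change of 1.9 kcal/mol. The count for this class covers 329 pairs built from 315 reactions: a pair's difference changes by a median of 0.6 kcal/mol, against 1.0 kcal/mol for a reaction energy alone, both as sizes; in eight pairs out of ten the change is 1.6 kcal/mol or less; ranking is possible in the gas phase for 261 pairs: in the conductor-like model of acetonitrile the ranking comes out the same in 227, opposite in none, too close to call in 34; this pair was itself counted. Given a further pair from this class, carry the difference in the gas phase over unchanged; eight times out of ten the difference in the conductor-like model of acetonitrile lies within 1.6 kcal/mol of that; of the 261 ranked pairs the ranking survives in 227; the 0.6 kcal/mol of a difference compares with 1.0 kcal/mol for a reaction energy on its own: larger, though not double; what is measured is the change of medium, not the error of the continuum model. In this pair the difference changes by 1.9 kcal/mol, outside the rule's 1.6 kcal/mol; in the gas phase the lower reaction energy belongs to the acetyl member; in the conductor-like model of acetonitrile the call is too close.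

How often such an estimate holds was counted on some computed cases of the class; for further cases it may hold less often.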